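I start with the ring of five atoms in which the bonds change, and the reaction shows it: `[CH:2]#[N+:3][O-:9].c1ccc([C:8](c2ncco2)=[O:5])cc1>>c1ccc([C@:8]2(c3ncco3)[O:9][N:3]=[CH:2][O:5]2)cc1`. I walk round it: C2, N3, O9, C8, O5. Two bonds form, C2-O5 and O9-C8. The carbonyl bond O5-C8 drops to a single bond, and the triple bond C2-N3 drops to a double bond. C8 keeps its two ring substituents. The step drawn here, read from left to right, is a 1,3-dipolar cycloaddition of a nitrile oxide to a carbonyl group.

Now the questions. How high is the saddle point of this step? Which kind of energy do I count in? From which starting point? I take these one at a time.

I fix my ground: what follows is electronic energy at ωB97M-V/def2-TZVP on geometries from B3LYP-D3(BJ)/def2-SVP in the gas phase, with each barrier counted from the separated molecules, wherever nothing else is named. On that footing the saddle point stands at a barrier of 16.6 kcal/mol at ωB97M-V/def2-TZVP//B3LYP-D3(BJ)/def2-SVP in the gas phase, in electronic energy, above the separated molecules.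

Now I walk through the kinds of energy. Zero-point energy is the vibrational energy that a molecule keeps even in its lowest vibrational state. With that term included, I write a barrier of 17.5 kcal/mol at ωB97M-V/def2-TZVP//B3LYP-D3(BJ)/def2-SVP in the gas phase, in electronic energy with zero-point energy, above the separated molecules. Next I note a barrier of 16.7 kcal/mol at ωB97M-V/def2-TZVP//B3LYP-D3(BJ)/def2-SVP in the gas phase, in enthalpy, above the separated molecules. One step on, the saddle point has a barrier of 28.5 kcal/mol at ωB97M-V/def2-TZVP//B3LYP-D3(BJ)/def2-SVP in the gas phase, in free energy (harmonic, 1 atm), above the separated molecules. Low modes are next, and I switch to their treatment. That gives a barrier of 29.1 kcal/mol at ωB97M-V/def2-TZVP//B3LYP-D3(BJ)/def2-SVP in the gas phase, in free energy (low modes after Grimme, 1 atm), above the separated molecules. Then the standard state changes, and I go back to the harmonic treatment. I get a barrier of 26.6 kcal/mol at ωB97M-V/def2-TZVP//B3LYP-D3(BJ)/def2-SVP in the gas phase, in free energy (harmonic, 1 M), above the separated molecules. I make one more switch, to the low-mode treatment again. Now I have a barrier of 27.2 kcal/mol at ωB97M-V/def2-TZVP//B3LYP-D3(BJ)/def2-SVP in the gas phase, in free energy (low modes after Grimme, 1 M), above the separated molecules.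

That closes the kinds. Now the starting point. So far I have counted from the separated molecules. The two partners also form a complex, and that is a second zero. From there I get a barrier of 21.3 kcal/mol at ωB97M-V/def2-TZVP//B3LYP-D3(BJ)/def2-SVP in the gas phase, in electronic energy, above the complex of the two partners. For free energy I write a barrier of 24.3 kcal/mol at ωB97M-V/def2-TZVP//B3LYP-D3(BJ)/def2-SVP in the gas phase, in free energy (harmonic, 1 M), above the complex of the two partners. I also want the distance between the two zeros at the level of the geometries. Counted from the complex of the two partners the barrier in electronic energy at B3LYP-D3(BJ)/def2-SVP in the gas phase is 6.3 kcal/mol higher than counted from the separated molecules. Keep basis-set superposition in mind: with a double-zeta basis, partners that sit close use each other's basis functions, so the complex and the saddle point both come out a few kcal/mol too low relative to the separated molecules.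

Where does the step lead? The step shows a reaction energy of -28.5 kcal/mol at ωB97M-V/def2-TZVP//B3LYP-D3(BJ)/def2-SVP in the gas phase, in electronic energy, between the minima at the two ends of the path. The path shows a reaction energy of -17.2 kcal/mol at B3LYP-D3(BJ)/def2-SVP in the gas phase, in electronic energy, between the minima at the two ends of the path.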